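`CS[C:2](=[S:5])[O:7][C@@H:8](C)[CH2:6]CCOC(C)=O>>CS[C:2]([SH:5])=[O:7].CC(=O)OCC/[CH:6]=[CH:8]\C`

`CS[C:2](=[S:5])[O:7][C@@H:8](C)[CH2:6]Cc1cccnc1>>CS[C:2]([SH:5])=[O:7].C/[CH:8]=[CH:6]\Cc1cccnc1`

Read from left to right, both reactions drawn here are of one class: each is a Chugaev elimination.

The single change between the two structures lies at the end of the chain: the acetoxymethyl member carries an acetoxymethyl group where the 3-pyridyl member carries a 3-pyridyl ring. Each group stands on a methylene carbon bonded to C6: not on an atom that gains or loses a bond, but on a neighbour of one. In both members the reactant is a xanthate ester. Its C2 bears a methylthio group, the thione sulfur S5 and the oxygen O7, and O7 is bonded to C8, a stereocentre that carries a methyl group and is joined to the methylene carbon C6. The reacting hydrogen H6 stands on C6. In both reactions the H6-S5 bond forms, while the H6-C6 bond and the C8-O7 bond break. C2-S5 drops to a single bond, O7-C2 rises to a double bond, and C6-C8 rises to a double bond. At the transition state the reacting atoms form a ring of six atoms: H6, S5, C2, O7, C8 and C6. One product is common to both members: a carbonyl compound in which C2 bears the methylthio group, the oxygen O7 and S5, which now holds the former H6. The other is a cis alkene between C6 and C8, with the methyl group on C8; its chain on C6 ends in the acetate ester in the acetoxymethyl member and in the pyridine ring in the 3-pyridyl member.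

One set of geometries, from B3LYP-D3(BJ)/def2-SVP, serves both kinds of energy, and the harmonic frequencies come from there too; the level B3LYP-D3(BJ)/def2-SVP and the gas phase apply to every barrier here; the two barriers have the same kind of zero: the reactant at its lowest located minimum; gaps of 1.0 kcal/mol or less are left uncalled; for the free energies every molecule counts as an ideal gas at 1 atm and 298.15 K.

In electronic energy, the acetoxymethyl member has a barrier of 36.7 kcal/mol and the 3-pyridyl member one of 38.2 kcal/mol; the gap is 1.5 kcal/mol, and the lower barrier is the acetoxymethyl member's.

In free energy the calculation gives 31.4 kcal/mol for the acetoxymethyl member and 32.6 kcal/mol for the 3-pyridyl member; the gap is 1.2 kcal/mol, and the lower barrier is the acetoxymethyl member's.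

With the change of the kind of energy the acetoxymethyl member's barrier moves by -5.3 kcal/mol and the 3-pyridyl member's by -5.6 kcal/mol; the gap between the two, counted as the 3-pyridyl member's barrier less the acetoxymethyl member's, changes from +1.5 kcal/mol to +1.2 kcal/mol, by 0.3 kcal/mol.

For the 117 pairs counted in this class, which 137 reactions make up, a gap moves by 0.7 kcal/mol in the median where a barrier moves by 5.1 kcal/mol (sizes alone), and by 1.3 kcal/mol or less in eight pairs of ten; the order that is called in electronic energy, in 85 pairs, stands in free energy in 71, is turned round in none and is too close to call in 14; this pair is among those counted.

Turning to a further pair of the class, take the gap in electronic energy as the estimate of the gap in free energy, usually to within 1.3 kcal/mol; a single barrier is another matter: its median move, 5.1 kcal/mol, is at least twice the gap's, 0.7 kcal/mol; these numbers are on the change of the kind of energy alone, not on how true the harmonic treatment is.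

With 0.3 kcal/mol, the move of this pair's gap lies within the allowance of 1.3 kcal/mol; the order of the two holds, with the acetoxymethyl member the lower in electronic energy as in free energy.

How often such an estimate holds was counted on some computed cases of the class; for further cases it may hold less often.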